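Question: which bonds have to be made and broken in the step `C/[N:8]=[C:2](\c1ccc(C2CCC2)cc1)[N:3]=[N+:7]=[N-:9]>>C[n:8]1[c:2](-c2ccc(C3CCC3)cc2)[n:3][n:7][n:9]1`, and what stands on each side of it?

As drawn, from left to right, this step is an azide-tetrazole ring closure.

The bond to be made is N8-N9, the one new bond of the step. No bond is broken in the drawing, and no atom parts from a neighbour. In the alternating form of the product ring, N8-C2 and N3-N7 drop to single bonds and C2-N3 rises to a double bond.

The reactant is an open chain built around C2, which has three neighbours: N8, N3 and a carbon of a benzene ring. That benzene ring carries a cyclobutyl group in the position opposite to C2. N8 is joined to C2 by a double bond and bears a methyl group, and it has no other neighbour. N3 is the inner nitrogen of an azide group, the chain of N3, N7 and N9, with a positive formal charge on N7 and a negative formal charge on N9. N9 is the free end of that chain, bonded to N7 alone.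

The product is a neutral tetrazole, a five-membered ring of one carbon and four nitrogens. In it, N8 has three neighbours: the methyl carbon, C2 and N9. N9 now stands between N7 and N8, and the formal charges of the reactant are gone from the drawing. C2 keeps the benzene ring as its substituent outside the tetrazole.

The geometries come from B3LYP-D3(BJ)/def2-SVP and stay the same at both levels; by reaction energy is meant the difference between the reactant and the product, each at its lowest located minimum; all energies are electronic energies in the gas phase.

This step's reaction energy reads -17.9 kcal/mol at B3LYP/def2-SVP and -18.2 kcal/mol at B3LYP-D3(BJ)/def2-SVP: the reaction energy shifts by -0.3 kcal/mol.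

For this class (401 counted steps), the median shift is -0.8 kcal/mol and eight of ten fall between -1.2 kcal/mol and -0.3 kcal/mol; among those counted, this step lies at the upper end of that span.

With a further step of this class in hand, its reaction energy at B3LYP/def2-SVP less 0.8 kcal/mol stands for the one at B3LYP-D3(BJ)/def2-SVP, usually to within 0.5 kcal/mol (how far the span above reaches from its median); such a margin covers the move from one level to the other and says nothing of the error left at the second.

For this step the rule yields -17.9 kcal/mol less 0.8 kcal/mol, that is -18.7 kcal/mol; the calculation at B3LYP-D3(BJ)/def2-SVP has -18.2 kcal/mol, a gap of 0.5 kcal/mol, inside the margin.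

How often such an estimate holds was counted on some computed cases of the class; for further cases it may hold less often.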